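The ring in which the bonds change is closed in the step `[N-:8]=[N+:3]=[O:5].COB(OC)[CH:2]=[CH2:4]>>COB(OC)[C@@H:2]1[O:5][N:3]=[N:8][CH2:4]1`, and it holds five atoms: O5, N3 and N8 from one reactant, C2 and C4 from the other. The step drawn here, read from left to right, is a 1,3-dipolar cycloaddition of nitrous oxide to an alkene.

Nitrous oxide brings O5, N3 and N8 as a chain of three atoms, with N3 in the middle, a formal positive charge on N3 and a formal negative charge on N8. The alkene brings C2 and C4, joined by a double bond. C2 carries the boron atom with its two methoxy groups, and C4 is the methylene end. The boron atom and its methoxy groups stand outside the five atoms of the ring.

In the drawn product the ring runs C2, O5, N3, N8, C4 and back to C2, C2 is now a stereocentre, and no atom carries a formal charge. Two bonds form: O5-C2 joins the oxygen end of the chain to the boron-bearing carbon, and N8-C4 joins the nitrogen end to the methylene carbon. O5-N3 drops to a single bond, and C2-C4 drops to a single bond. N8-N3 is drawn double on both sides.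

Numbers enter from here on. For the energies below, unless the sentence names something else, read every energy as electronic energy at B3LYP-D3(BJ)/def2-SVP in the gas phase and every barrier as measured from the complex of the two partners. Bond orders are Wiberg bond orders in the IAO basis. The pairs to look at are O5 with C2 and N8 with C4: once 26% of the stretch of the path in which the bonds change lies behind, the electronic energy at B3LYP-D3(BJ)/def2-SVP in the gas phase has come to 21.5 kcal/mol above the complex of the two partners; O5-C2 measures 2.32 Å (bond order 0.14), N8-C4 measures 2.17 Å (0.23).

Where on this stretch does the transition state lie? The transition state lies at 47% of the stretch of the path in which the bonds change. And how do the bond orders of the two forming bonds place it? Early or late is judged here by the bond orders: on average the two forming bonds have come 42% of their way at the transition state (early under 40%, late over 60%), which makes it central; the place on the way, in per cent of the stretch, is a second measure. How high does the transition state stand? In the calculation the saddle point carries a 25.6 kcal/mol barrier above the complex of the two partners, in electronic energy at B3LYP-D3(BJ)/def2-SVP in the gas phase. Scored at a second level, the same saddle point carries a 30.0 kcal/mol barrier above the complex of the two partners, in electronic energy at ωB97M-V/def2-TZVP//B3LYP-D3(BJ)/def2-SVP in the gas phase.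

What do the contacts of O5 with C2 and of N8 with C4 look like toward the close of the stretch? Once 98% of the stretch of the path in which the bonds change lies behind, the electronic energy at B3LYP-D3(BJ)/def2-SVP in the gas phase has come to 3.5 kcal/mol above the complex of the two partners; O5-C2 measures 1.60 Å (bond order 0.82), N8-C4 measures 1.51 Å (0.96).

From the point at 98% of that stretch the energy has 4.5 kcal/mol yet to fall to the minimum at the product end of the path. The calculation gives a reaction energy of -1.0 kcal/mol between the minima at the two ends of the path, in electronic energy at B3LYP-D3(BJ)/def2-SVP in the gas phase.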